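The bonds to sort out in `C[C@@:4]1(C(F)F)[CH2:9][O:6][C:5]1=O>>C[C:4](C(F)F)=[C:5]=O.[CH2:9]=[O:6]` are C4-C9 and O6-C5, and both of them break. As drawn, from left to right, this step is a [2+2] cycloreversion of a beta-lactone to a ketene and a carbonyl compound. The reactant `C[C@@:4]1(C(F)F)[CH2:9][O:6][C:5]1=O` is one neutral molecule, drawn as a four-membered ring that runs C4, C9, O6, C5 and back to C4. C5 is the carbonyl carbon of the lactone: it carries an oxygen outside the ring by a double bond, and its two ring bonds go to C4 and to the ring oxygen O6. O6 links C5 to C9. C9 is a plain methylene carbon with two hydrogens, bonded to C4. C4 is a quaternary carbon: beyond its ring bonds to C5 and C9 it holds a methyl group and a difluoromethyl group. Those four different neighbours make C4 a stereocentre, drawn as one enantiomer. Both fluorine atoms are on the carbon of the difluoromethyl group, outside the ring, and the bonds of that group and of the methyl group are the same on both sides of the arrow. Two neutral molecules stand on the right, and the ring is gone. In the ketene `C[C:4](=[C:5]=O)C(F)F`, C4-C5 rises to a double bond; C4 bears the methyl and difluoromethyl groups and is no longer a stereocentre, and C5 is bonded to C4 and its carbonyl oxygen alone. In formaldehyde `[CH2:9]=[O:6]`, C9-O6 rises to a double bond, and C9 keeps its two hydrogens. Barriers from the reactant at its lowest located minimum, in electronic energy, in the gas phase, on geometries optimised at B3LYP-D3(BJ)/def2-SVP. This step's barrier reads 61.7 kcal/mol at B3LYP-D3(BJ)/def2-SVP and 65.4 kcal/mol at ωB97M-V/def2-TZVP, a move by +3.7 kcal/mol. In its class, 161 steps computed alike, the same change comes to +5.4 kcal/mol in the median and to between +3.5 kcal/mol and +7.9 kcal/mol in eight of ten: this step lies inside that span. For a next step of this class computed alike: add the class's median to the barrier at B3LYP-D3(BJ)/def2-SVP and allow for 2.5 kcal/mol: so near the sum came to the barrier at ωB97M-V/def2-TZVP in eight of ten or more of these steps. This step's own sum, 67.1 kcal/mol, misses its barrier at ωB97M-V/def2-TZVP by 1.7 kcal/mol: within the allowance.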